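The bonds to make and break come straight from the labels in `C[C:6](Cl)=[C:4]=O.CC(Cl)=[C:1]=[O:7]>>C/C(Cl)=[C:1]1\[C@@:6](C)(Cl)[C:4](=O)[O:7]1`. Two new bonds are needed, C6-C1 and C4-O7. Does anything break outright? No: C6-C4 drops to a single bond, and C1-O7 drops to a single bond.

What stands on the left of the arrow? Two copies of one molecule, a ketene whose end carbon carries a methyl group and a chlorine. In one copy the labels mark C6, that substituted end carbon, and C4, the middle carbon, which is doubly bonded to C6 and to an oxygen without a label. In the other copy they mark C1, again the middle carbon, and O7, the oxygen doubly bonded to it. Its substituted end carbon bears no label.

Now walk round the product: C1 is bonded to C6, C6 to C4, C4 to O7, and O7 to C1. So a ring closes, and it holds four atoms, three carbons and one oxygen. What does each ring atom carry as drawn? C6 keeps its methyl group and its chlorine and now has four different substituents, and the structure fixes its configuration. C4 keeps its oxygen as a carbonyl outside the ring. O7 stands between C4 and C1. A ring with that ester linkage is a lactone. C1 stays doubly bonded to the end carbon of its own molecule, the one with methyl and chlorine, and that double bond now stands outside the ring.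

Count the double bonds: the two molecules bring four, the product has two. One copy gives up its carbon-carbon double bond at the ring, the other its carbon-oxygen double bond. No atom on either side carries a formal charge.

What does it take to get from the left of the arrow to the right?

Energies are electronic, at B3LYP-D3(BJ)/def2-SVP; the barrier is counted from the complex of the two partners; each number in a solvent rests on single points at the gas-phase geometries and is set against the gas phase; 0.5 kcal/mol or less counts as about the same. For this step the calculation finds a barrier of 21.6 kcal/mol in the gas phase. With the conductor-like model, acetonitrile lowers the barrier by 3.2 kcal/mol; toluene lowers it by 1.7 kcal/mol. With SMD, acetonitrile lowers the barrier by 3.0 kcal/mol; toluene lowers it by 1.4 kcal/mol. For each solvent the two continuum models, the conductor-like one and SMD, give barriers within 0.5 kcal/mol of each other. By charge is meant the IAO charge. The labelled atoms are C6 and C4 of one ketene and C1 and O7 of the other, and at them C6-C1 forms, C4-O7 forms, C6-C4 drops to a single bond and C1-O7 drops to a single bond. At the transition state the labelled atoms bear about as much charge, signs aside, as at the reactant end of the path. In every 100 steps computed alike whose labelled atoms bear about as much charge, signs aside, at the transition state, acetonitrile in the conductor-like model lowers the barrier in 54, raises it in 13 and leaves it about the same in 33: this step belongs to the 54 with the lower barrier; in SMD acetonitrile lowers this step's barrier.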